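What sits at the reacting atoms in `COC[C:8]1=[C:1](C#N)[C@H:6]2O[C@@H:5]1[CH:9]=[CH:2]2>>COC[C:8]#[C:1]C#N.o1[cH:6][cH:2][cH:9][cH:5]1`? On the left, C8 carries a methoxymethyl group and C1 a cyano group, and a double bond joins C8 to C1. C5 and C6 each carry one hydrogen, and each is bonded to the ring oxygen, which bridges them.

As drawn, from left to right, this step is a retro-Diels-Alder loss of an alkyne from a 7-oxanorbornadiene to a furan.

Which molecules stand on each side? The left holds one bicyclic molecule, in which three bridges link C5 and C6: the oxygen, the pair C8 and C1, and the pair C9 and C2. The right holds two separate molecules: the open-chain alkyne, and the furan, a ring of the oxygen with C6, C2, C9 and C5.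

Which bonds are gone? C6-C1 breaks, and C5-C8 breaks. Nothing else joins the atoms of the alkyne to those of the furan.

Which bonds are new? On the right, no pair of atoms is bonded that was apart on the left. C6-C2 rises to a double bond, C9-C5 rises to a double bond, and C2-C9 drops to a single bond. C8 and C1 share a triple bond on the right.

The geometries come from B3LYP-D3(BJ)/def2-SVP and stay the same at both levels; each reaction energy is taken between the separate, relaxed molecules of the two sides; the energies are electronic, in the gas phase.

This step's reaction energy reads 6.7 kcal/mol at B3LYP/def2-SVP and 15.0 kcal/mol at B3LYP-D3(BJ)/def2-SVP; the shift is +8.3 kcal/mol.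

In this class, with 242 steps counted, the median shift is +7.0 kcal/mol and eight of ten fall between +5.5 kcal/mol and +10.2 kcal/mol; among those counted, this step lies inside that span.

As to a further step of the class, the reaction energy at B3LYP-D3(BJ)/def2-SVP is estimated as the one at B3LYP/def2-SVP plus 7.0 kcal/mol, allowing 3.2 kcal/mol, as far as that span reaches from the median; what the margin covers is the shift's spread among the counted steps, not the error of either level.

On this step: 6.7 kcal/mol plus 7.0 kcal/mol gives 13.7 kcal/mol; the value computed at B3LYP-D3(BJ)/def2-SVP is 15.0 kcal/mol; 1.3 kcal/mol apart, inside the margin.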